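Student: When the acyl imine `C/C=N\C(=O)C(C)C` falls apart into propene and ethyl isocyanate, what does the path look like from one end to the other, and how high is it?

Start with what the drawing shows. With labels the reaction is `C/[CH:9]=[N:4]\[C:3](=O)[CH:8](C)[CH3:6]>>C[CH:8]=[CH2:6].C[CH2:9][N:4]=[C:3]=O`. The carbonyl carbon C3 carries an oxygen, the imine nitrogen N4 and the carbon C8. C8 bears two methyl groups, and one of them is C6 with the hydrogen H6. On the other side of N4 sits the imine carbon C9, which carries a methyl group and one hydrogen. Going round C9, N4, C3, C8, C6 and H6, the reacting atoms form a ring of six atoms at the transition state. H6 changes its partner: C6-H6 breaks and C9-H6 forms. C8-C3 breaks as well, and this cuts the molecule in two. In the fragments, C8-C6 rises to a double bond in `C=CC`, C3-N4 rises to a double bond and C9-N4 drops to a single bond in `CCN=C=O`.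

What would somebody say who had only these structures? The forecaster reasoned that a hydrogen shift round such a ring, coupled to the carbon-carbon cleavage, should pass over one saddle with no intermediate. The forecaster thought that H6 has to leave a plain methyl group toward the imine carbon, so it expected C6-H6 to lengthen first and C9-H6 to form later. The forecaster judged the products to be strongly stabilised, so the transition state should lie ahead of the midpoint. For the barrier it expected a value somewhat below that of an all-hydrocarbon fragmentation of the same kind.

Now to the computed path. Two conventions are needed. The energies come with this one: unless something else is named, an energy here is an electronic energy at B3LYP-D3(BJ)/def2-SVP in the gas phase, and a barrier is counted from the minimum at the reactant end of the path. The bonds come with another: by bond order is meant the Wiberg bond order in the IAO basis, by charge the IAO charge.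

Look at the middle of the path, where H6 stands between its two carbons and the link from C8 to the carbonyl carbon is stretched: 50% into the stretch of the path in which the bonds change, the electronic energy at B3LYP-D3(BJ)/def2-SVP in the gas phase stands at 45.0 kcal/mol above the minimum at the reactant end of the path; C9-H6 is 1.37 Å long (bond order 0.41), C6-H6 is 1.30 Å long (0.52), C8-C3 is 2.02 Å long (0.45). Where does the saddle point lie? In the calculation the transition state comes at 51% of the stretch of the path in which the bonds change. On its position, the blind forecast that the transition state would be early does not hold: judged by how far the bond changes have come, the transition state is central.

Do the bonds wait for one another? For the two bonds of H6, at the transition state, C6-H6 and C9-H6 are about equally far along. Regarding the sequence of these two bonds: the blind forecast that C6-H6 would change before C9-H6 along the path stays open: the calculation does not settle it. The forecast that the path would run in one stage holds: the path has a single stage.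

Next, look at the product end, where the former H6 sits on C9 and the two fragments are parting: 98% into the stretch of the path in which the bonds change, the electronic energy at B3LYP-D3(BJ)/def2-SVP in the gas phase stands at 23.1 kcal/mol above the minimum at the reactant end of the path; C9-H6 is 1.10 Å long (bond order 0.88), C6-H6 is 1.89 Å long (0.06), C8-C3 is 2.47 Å long (0.05).

How high is the top? The climb along this path comes out as a barrier of 45.1 kcal/mol in electronic energy above the minimum at the reactant end of the path at B3LYP-D3(BJ)/def2-SVP in the gas phase. A single-point energy on the same geometries yields a barrier of 54.0 kcal/mol in electronic energy above the minimum at the reactant end of the path at ωB97M-V/def2-TZVP//B3LYP-D3(BJ)/def2-SVP in the gas phase. As to the height, the blind forecast of 36.0 kcal/mol for the barrier in electronic energy above the minimum at the reactant end of the path at B3LYP-D3(BJ)/def2-SVP in the gas phase came out 9.1 kcal/mol too low.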